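Student: In `CCO[C:8](=[O:6])[N:2](C)[Si:4](C)(C)C>>CCO/[C:8]([O:6][Si:4](C)(C)C)=[N:2]\C`, which bonds change, and how high is the barrier?

Tutor: Si4-O6 has to be made and Si4-N2 has to be broken. As drawn, from left to right, this step is a 1,3-shift of a silyl group from nitrogen to oxygen. Let us take the reactant, `CCO[C:8](=[O:6])[N:2](C)[Si:4](C)(C)C`, atom by atom. It is a carbamate, an open chain with no ring anywhere in the drawing. C8 is the carbonyl carbon: it has a double bond to O6 and single bonds to N2 and to the oxygen of an ethoxy group. N2 carries no hydrogen. Its three neighbours are C8, a methyl group and Si4, all joined by single bonds. Si4 bears three methyl groups, and N2 is its fourth neighbour. O6 has C8 as its one neighbour, and Si4 and O6 share no bond on the left. Read from Si4, the labelled atoms form a chain: Si4 to N2, N2 to C8, C8 to O6. A single molecule stands on each side of the arrow, the same atoms appear on both sides, and neither side is drawn with a formal charge. Two bonds between atoms that stay joined change their order: N2-C8 rises to a double bond, and C8-O6 drops to a single bond. The new molecule is `CCO/[C:8](=[N:2]\C)[O:6][Si:4](C)(C)C`. In it, O6 links C8 to Si4 with its three methyl groups, N2 bears its methyl group and a double bond to C8, and C8 also holds the ethoxy group.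

Both barriers count from the reactant at its lowest located minimum, at B3LYP-D3(BJ)/def2-SVP in the gas phase, with geometries and harmonic frequencies of that level; in this class one molecule passes through the saddle point. Vibrations keep half a quantum each even at absolute zero: the zero-point energy; its change on the way to the saddle point goes into the barrier. 23.9 kcal/mol in electronic energy, 23.2 kcal/mol with zero-point energy: a correction of -0.7 kcal/mol. 104 reactions of the class are counted: their median correction is -0.5 kcal/mol, and four of five run from -0.8 kcal/mol to -0.3 kcal/mol. Taking 0.5 kcal/mol off the electronic barrier of each of these reactions gave the one with zero-point energy to within 0.3 kcal/mol in at least four cases in five: the margin to keep. For this reaction the median correction gives 23.4 kcal/mol, the computed barrier 23.2 kcal/mol: a gap of 0.2 kcal/mol, inside the margin.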